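`[CH3:8][OH:3].C[C:2](C)=[N:6]c1c(F)c(F)c(F)c(F)c1F>>[CH2:8]=[O:3].C[CH:2](C)[NH:6]c1c(F)c(F)c(F)c(F)c1F`

`[CH3:8][OH:3].CC(C)C[N:6]=[C:2](C)C>>[CH2:8]=[O:3].CC(C)C[NH:6][CH:2](C)C`

Taken from left to right as drawn, the one reaction is an uncatalysed transfer of two hydrogens from an alcohol to an imine and so is the other.

In the pentafluorophenyl member and the isobutyl member alike, methanol stands on the left-hand side and formaldehyde on the right-hand side. Next to the methanol stands an imine: N6 is double-bonded to C2, and C2 carries two methyl groups. Next to the formaldehyde stands a secondary amine, with the former H8 on C2 and the former H3 on N6. The right-hand side has two bonds that the left-hand side does not have, H8-C2 and H3-N6. Two bonds of the left-hand side are gone, H8-C8 and O3-H3. C8-O3 is a single bond in the methanol and a double bond in the formaldehyde; C2-N6 is a double bond in the imine and a single bond in the amine. The one group that is changed is the substituent on N6, and it stands in the imine and the amine alone. In the pentafluorophenyl member it is a six-membered carbon ring bonded to N6 through one ring carbon, with a fluorine atom on each of the five others. In the isobutyl member it is a methylene carbon bonded to N6, and that methylene carries a carbon with two methyl groups. On each side of both reactions the group is bonded directly to N6, an atom whose bonds change, and the rest of the group lies beyond its attachment carbon.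

Either member's reaction energy is a difference between the separate, relaxed molecules of the two sides: right-hand side less left-hand side; a difference of 1.0 kcal/mol or less is too close to call; above that, the lower reaction energy is the more negative or less positive one; the four reaction energies are electronic energies, computed for the gas phase; structures are not part of the comparison: reactants and products are those optimised at B3LYP-D3(BJ)/def2-SVP for both levels.

At B3LYP/def2-SVP the pentafluorophenyl member shows a reaction energy of -1.5 kcal/mol, the isobutyl member one of 1.6 kcal/mol; the difference comes to 3.1 kcal/mol, and the lower value belongs to the pentafluorophenyl member.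

The pentafluorophenyl member has a reaction energy of -2.3 kcal/mol at B3LYP-D3(BJ)/def2-SVP, the isobutyl member one of 0.7 kcal/mol; the difference comes to 3.0 kcal/mol, and the lower value belongs to the pentafluorophenyl member.

On paper, the isobutyl member's reaction forwards and the pentafluorophenyl member's backwards add up to an exchange, whose energy is the isobutyl member's reaction energy less the pentafluorophenyl member's.

The shifts from B3LYP/def2-SVP to B3LYP-D3(BJ)/def2-SVP are -0.8 kcal/mol (the pentafluorophenyl member) and -0.9 kcal/mol (the isobutyl member); with its sign, the difference is +3.1 kcal/mol before and +3.0 kcal/mol after the change, 0.1 kcal/mol apart.

Within the class (166 counted pairs from 154 reactions), 0.2 kcal/mol is the median size of a difference's change, 0.5 kcal/mol that of a reaction energy's shift; in eight pairs out of ten the change is 0.6 kcal/mol or less; for the 115 pairs that can be ranked at B3LYP/def2-SVP, the ranking at B3LYP-D3(BJ)/def2-SVP is the same in 107, reversed in none and too close to call in 8; this pair was itself counted.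

Given a further pair from this class, take the difference at B3LYP-D3(BJ)/def2-SVP to be its value at B3LYP/def2-SVP: within 0.6 kcal/mol of that value eight times out of ten; in 107 of the 115 ranked pairs the lower member stays the same; for a single reaction energy the median shift is 0.5 kcal/mol, two times the difference's 0.2 kcal/mol or more; the accuracy of either level is not what these counts test.

This pair's own difference changes by 0.1 kcal/mol between the two settings, within the rule's 0.6 kcal/mol; the ranking is the same both times: the pentafluorophenyl member lies lower at B3LYP/def2-SVP and at B3LYP-D3(BJ)/def2-SVP.

How often such an estimate holds was counted on some computed cases of the class; for further cases it may hold less often.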